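Student: How high is the barrier for this cycloaddition, and how does the number depend on the level at which it is evaluated?

Begin with the bonds. Between the diene `CS(=O)(=O)/[CH:2]=[CH:5]/[CH:8]=[CH2:1]` and the alkene `NC(=O)[CH:3]=[CH2:9]`, C1-C3 forms and C2-C9 forms. Inside the diene, C1-C8 drops to a single bond, C5-C2 drops to a single bond, and C8-C5 rises to a double bond. In the alkene, C3-C9 drops to a single bond. The product is `CS(=O)(=O)[C@@H:2]1[CH:5]=[CH:8][CH2:1][C@H:3](C(N)=O)[CH2:9]1`, a cyclohexene that carries the methylsulfonyl group on C2 and the amide group on C3. At the saddle point the reacting atoms form a ring of six atoms, with the diene s-cis and the approach endo. The saddle point and the minima on both sides were optimised at B3LYP-D3(BJ)/def2-SVP in the gas phase; every other level named below is a single point on those geometries.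

Two things are open. What does going from the geometry's own level to each of the other levels do to the barrier? And what is the barrier at each of them?

A convention comes before any energy: unless something else is named, an energy here is an electronic energy at B3LYP-D3(BJ)/def2-SVP in the gas phase, and a barrier is counted from the separated molecules.

Now the shifts, starting with the same functional in the other basis set. In electronic energy in the gas phase, the change from B3LYP-D3(BJ)/def2-SVP to B3LYP-D3(BJ)/def2-TZVP//B3LYP-D3(BJ)/def2-SVP raises the barrier, counted from the separated molecules, by 5.2 kcal/mol. For the next pair of levels the two basis sets are taken in the same order. In electronic energy in the gas phase, the change from B3LYP-D3(BJ)/def2-SVP to PBE0-D3(BJ)/def2-SVP//B3LYP-D3(BJ)/def2-SVP lowers the barrier, counted from the separated molecules, by 1.2 kcal/mol. In electronic energy in the gas phase, the change from B3LYP-D3(BJ)/def2-SVP to PBE0-D3(BJ)/def2-TZVP//B3LYP-D3(BJ)/def2-SVP raises the barrier, counted from the separated molecules, by 2.8 kcal/mol. Two levels remain. In electronic energy in the gas phase, the change from B3LYP-D3(BJ)/def2-SVP to M06-2X/6-31G(d)//B3LYP-D3(BJ)/def2-SVP raises the barrier, counted from the separated molecules, by 3.4 kcal/mol. In electronic energy in the gas phase, the change from B3LYP-D3(BJ)/def2-SVP to ωB97X-D/def2-TZVP//B3LYP-D3(BJ)/def2-SVP raises the barrier, counted from the separated molecules, by 9.4 kcal/mol.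

Then the barriers themselves, in that order. The starting number is a barrier in electronic energy above the separated molecules at B3LYP-D3(BJ)/def2-SVP in the gas phase that comes to 10.1 kcal/mol. Beside it stands a barrier in electronic energy above the separated molecules at B3LYP-D3(BJ)/def2-TZVP//B3LYP-D3(BJ)/def2-SVP in the gas phase that comes to 15.3 kcal/mol. The following single point yields a barrier in electronic energy above the separated molecules at PBE0-D3(BJ)/def2-SVP//B3LYP-D3(BJ)/def2-SVP in the gas phase that comes to 8.9 kcal/mol. Its partner has a barrier in electronic energy above the separated molecules at PBE0-D3(BJ)/def2-TZVP//B3LYP-D3(BJ)/def2-SVP in the gas phase that comes to 12.9 kcal/mol. Next comes a barrier in electronic energy above the separated molecules at M06-2X/6-31G(d)//B3LYP-D3(BJ)/def2-SVP in the gas phase that comes to 13.5 kcal/mol. The list of barriers closes with a barrier in electronic energy above the separated molecules at ωB97X-D/def2-TZVP//B3LYP-D3(BJ)/def2-SVP in the gas phase that comes to 19.5 kcal/mol.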